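Notes to self on the hydrazine step. What the forecaster could see: the two drawn reactants, the two drawn products, the list of bonds that change, and the method. What it could not see: any energy, any length, any bond order from the calculation.

The structures, to have them in one place. The whole step is `[H]/N=[CH:5]\[C:4](N)=N/[H].N[NH2:9]>>[H]/N=[CH:4]/N.[H]/N=[CH:5]\[NH:9]N`. To fix the names, partner A is `N[NH2:9]`, which bears H9 and N9, and partner B is `[H]/N=[CH:5]\[C:4](N)=N/[H]`, which bears C4 and C5. In partner B, C4 carries an amino group and an imine nitrogen, and C5 is the neighbouring imine carbon with one hydrogen. Reading the drawing through: C5-N9 forms, C4-H9 forms, N9-H9 breaks and C4-C5 breaks. Two bonds form and two break. The reacting atoms C4, C5, N9 and H9 make a ring of four atoms at the transition state.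

Now the forecast, in short. The forecaster reasoned that a four-centre transfer of this kind should be costly. It thought that the carbon-carbon bond would be strengthened by conjugation with the two imine units. It reasoned that the nitrogen-hydrogen bond of partner A should resist stretching, since the forecaster judged partner A a poor acid. The forecaster thought that the lone pair on N9 pushing onto C5 would help somewhat, and that the amino group on C4 could steady the charge developing on the fragment that receives H9. It concluded that these aids would not make up for the cost of the four-membered arrangement, so it expected a high barrier. On the geometry, the forecaster expected the new bond at C5 to be advanced yet still stretched beyond a normal single bond, since the forecaster pictured C5 becoming tetrahedral-like. The hydrogen was expected to sit near the midpoint of its handover, with its old bond moderately stretched. The forecaster judged the bond exchange close to thermoneutral, so it expected a central transition state.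

On to the computed side, geometry to begin with. For the new carbon-nitrogen contact the optimised saddle point has a C5-N9 distance of 1.54 Å at the transition state, against a C5-N9 distance of 1.38 Å at the product end of the path. The blind forecast of 1.75 Å for C5-N9 at the transition state came out 0.21 Å too long. The bond that holds the hydrogen starts with an N9-H9 distance of 1.02 Å at the reactant end of the path, and the saddle point shows an N9-H9 distance of 1.08 Å at the transition state. On this length, the forecast of 1.30 Å for N9-H9 came out 0.22 Å too long. The other two distances, for completeness: the saddle point has a C4-C5 distance of 2.45 Å and a C4-H9 distance of 1.85 Å.

Next question: how far has each bond come? A convention is needed here: bond orders are Wiberg bond orders in the IAO basis and charges are IAO charges, at B3LYP-D3(BJ)/def2-SVP. On the heavy-atom side, C4-C5 stands at 78% of its change in bond order at the transition state, and C5-N9 stands at 71% of its change in bond order. On the hydrogen side, N9-H9 stands at 26% of its change in bond order, and C4-H9 stands at 16% of its change in bond order. As to sequence, along the path N9-H9 lags behind C5-N9, and along the path C4-C5 changes before C4-H9. The two bonds to H9 deserve their own line: along the path N9-H9 and C4-H9 change together. Overall, along the path the bonds change in one stage, with a synchronicity of 0.63 at the transition state. Averaged, the four forming and breaking bonds have made 48% of their change in bond order on average at the transition state. Regarding where the saddle point lies, the blind forecast that the transition state would be central holds: the saddle point is central.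

Charge flow between the molecules is worth noting too: partner A has given up 0.49 e of charge at the transition state. On single atoms, the calculation has C4 with a charge of 0.22 e at the reactant end of the path and C4 with a charge of -0.12 e at the transition state.

Finally the energies. Convention: barriers are counted from the complex of the two partners; unless something else is named they are given in electronic energy, in the gas phase, at ωB97M-V/def2-TZVP//B3LYP-D3(BJ)/def2-SVP. The two ends of the path are linked by a -9.3 kcal/mol reaction energy in electronic energy between the minima at the two ends of the path at ωB97M-V/def2-TZVP//B3LYP-D3(BJ)/def2-SVP in the gas phase. At this level and between these minima, the step runs further downhill than the forecaster's guess of close to thermoneutral. The climb to the four-membered saddle point comes out as a 75.4 kcal/mol barrier in electronic energy above the complex of the two partners at ωB97M-V/def2-TZVP//B3LYP-D3(BJ)/def2-SVP in the gas phase. The blind forecast of 52.0 kcal/mol for the barrier in electronic energy above the complex of the two partners at ωB97M-V/def2-TZVP//B3LYP-D3(BJ)/def2-SVP in the gas phase came out 23.4 kcal/mol too low.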